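Bonds to account for in `C[CH2:1][OH:8].N#Cc1ccc([C:4](C(F)(F)F)=[O:3])cc1>>C[CH:1]=[O:8].N#Cc1ccc([C@H:4](C(F)(F)F)[OH:3])cc1`: H1-C4 and H8-O3 form, H1-C1 and O8-H8 break. So H1 moves from C1 to C4, and H8 moves from O8 to O3. In the drawn structures C1-O8 rises to a double bond and C4-O3 drops to a single bond. C4 starts as the carbonyl carbon, bonded to the trifluoromethyl group and to a benzene ring that carries the cyano group para to it; in the product it bears four different groups. The step drawn here, read from left to right, is an uncatalysed transfer of two hydrogens from an alcohol to a carbonyl group.

Note to self on where the structures come from: the saddle point and the minima on both sides were optimised at B3LYP-D3(BJ)/def2-SVP in the gas phase, and each other level below is a single point on those structures. Open questions: how high is the saddle point over the two separate molecules, what reaction energy goes with it, and how far do those numbers differ from level to level? Unless the sentence names something else, read every energy as electronic energy at B3LYP-D3(BJ)/def2-SVP in the gas phase and every barrier as measured from the separated molecules.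

Start with the level of the geometry. The saddle point comes out with a 16.6 kcal/mol barrier at B3LYP-D3(BJ)/def2-SVP in the gas phase, in electronic energy, above the separated molecules. For the step as a whole the calculation has a reaction energy of -4.3 kcal/mol at B3LYP-D3(BJ)/def2-SVP in the gas phase, in electronic energy, between the separate, relaxed molecules of the two sides.

Now keep the functional and the dispersion term and swap only the basis set. The same structures now carry a 20.2 kcal/mol barrier at B3LYP-D3(BJ)/6-31G(d)//B3LYP-D3(BJ)/def2-SVP in the gas phase, in electronic energy, above the separated molecules. The two sides stand at a reaction energy of -2.7 kcal/mol at B3LYP-D3(BJ)/6-31G(d)//B3LYP-D3(BJ)/def2-SVP in the gas phase, in electronic energy, between the separate, relaxed molecules of the two sides. With B3LYP-D3(BJ)/def2-SVP as the reference, B3LYP-D3(BJ)/6-31G(d)//B3LYP-D3(BJ)/def2-SVP gives a barrier, counted from the separated molecules, that is 3.6 kcal/mol higher, in electronic energy in the gas phase.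

Next, take the dispersion term away and leave that basis set in place. This single point yields a 26.4 kcal/mol barrier at B3LYP/6-31G(d)//B3LYP-D3(BJ)/def2-SVP in the gas phase, in electronic energy, above the separated molecules. The step comes to a reaction energy of -2.2 kcal/mol at B3LYP/6-31G(d)//B3LYP-D3(BJ)/def2-SVP in the gas phase, in electronic energy, between the separate, relaxed molecules of the two sides. With B3LYP-D3(BJ)/def2-SVP as the reference, B3LYP/6-31G(d)//B3LYP-D3(BJ)/def2-SVP gives a barrier, counted from the separated molecules, that is 9.8 kcal/mol higher, in electronic energy in the gas phase.

Back on the basis set of the geometry, with another functional and a dispersion term. Here the saddle point has a 14.0 kcal/mol barrier at PBE0-D3(BJ)/def2-SVP//B3LYP-D3(BJ)/def2-SVP in the gas phase, in electronic energy, above the separated molecules. The two sides come to a reaction energy of -4.8 kcal/mol at PBE0-D3(BJ)/def2-SVP//B3LYP-D3(BJ)/def2-SVP in the gas phase, in electronic energy, between the separate, relaxed molecules of the two sides. With B3LYP-D3(BJ)/def2-SVP as the reference, PBE0-D3(BJ)/def2-SVP//B3LYP-D3(BJ)/def2-SVP gives a barrier, counted from the separated molecules, that is 2.6 kcal/mol lower, in electronic energy in the gas phase.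

Two levels remain, on two further functionals, and they share one basis set. The first of them yields a 24.4 kcal/mol barrier at M06-2X/6-311+G(d,p)//B3LYP-D3(BJ)/def2-SVP in the gas phase, in electronic energy, above the separated molecules. Its entry for the step is a reaction energy of -5.8 kcal/mol at M06-2X/6-311+G(d,p)//B3LYP-D3(BJ)/def2-SVP in the gas phase, in electronic energy, between the separate, relaxed molecules of the two sides. With B3LYP-D3(BJ)/def2-SVP as the reference, M06-2X/6-311+G(d,p)//B3LYP-D3(BJ)/def2-SVP gives a barrier, counted from the separated molecules, that is 7.8 kcal/mol higher, in electronic energy in the gas phase.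

The remaining level yields a 24.3 kcal/mol barrier at ωB97X-D/6-311+G(d,p)//B3LYP-D3(BJ)/def2-SVP in the gas phase, in electronic energy, above the separated molecules. Its entry for the step is a reaction energy of -5.2 kcal/mol at ωB97X-D/6-311+G(d,p)//B3LYP-D3(BJ)/def2-SVP in the gas phase, in electronic energy, between the separate, relaxed molecules of the two sides. With B3LYP-D3(BJ)/def2-SVP as the reference, ωB97X-D/6-311+G(d,p)//B3LYP-D3(BJ)/def2-SVP gives a barrier, counted from the separated molecules, that is 7.7 kcal/mol higher, in electronic energy in the gas phase.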